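A: Given `C[C@:3]1([CH:2]=O)[CH:5]=[CH:8][CH:6]=[C:9]1OC(F)(F)F>>C[C:3]1=[CH:5][CH:8]=[CH:6][C@@:9]1(OC(F)(F)F)[CH:2]=O`, the first thought should be of the formyl group on C3 and of the neighbouring ring carbon it could reach.

B: What can be read off the drawing alone?

A: The ring has five carbons. Going round it, they are C3, C5, C8, C6 and C9. C3 carries the methyl group and the formyl carbon C2, and C9 carries the trifluoromethoxy group. C2-C3 breaks and C2-C9 forms. C3-C5 rises to a double bond and C6-C8 rises to a double bond, while C9-C6 drops to a single bond and C8-C5 drops to a single bond. In the product C9 is the saturated ring carbon, bearing both the trifluoromethoxy group and the formyl carbon, and C3 keeps its methyl group.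

A: The step drawn here, read from left to right, is a [1,5]-sigmatropic shift of an acyl group around a cyclopentadiene ring.

B: How did the forecaster get from there to a barrier?

A: The forecaster reasoned that the formyl group would be a good migrating group. Its carbonyl pi* orbital should accept electron density from the ring in a bridged geometry, and that should stabilise the transition state relative to a simple alkyl migration. The barrier should therefore lie clearly below what an alkyl shift on the same ring would need.

B: And the look of the saddle point?

A: The forecaster pictured a bridged arrangement with C2 above the C3-C9 edge. The forecaster judged the reaction to be close to thermoneutral, so the transition state should be nearly symmetric and central. Both partial bonds should be stretched beyond a normal single bond. The breaking bond should be marginally shorter than the forming one, the forecaster argued, because the reactant should be the slightly more stable side, but this mistakenly runs Hammond's postulate backwards: a more stable reactant points to a later transition state, with a longer breaking bond.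

B: What does the calculation find at that saddle point?

A: The optimised structure has a single imaginary frequency of 456i cm-1, and the path runs in one stage.

B: How high does it stand?

A: What follows is electronic energy at ωB97M-V/def2-TZVP on geometries from B3LYP-D3(BJ)/def2-SVP in the gas phase wherever nothing else is named, with each barrier counted from the minimum at the reactant end of the path. On the geometries optimised at B3LYP-D3(BJ)/def2-SVP, the saddle point's and those of the minima on both sides, the barrier in electronic energy above the minimum at the reactant end of the path in the gas phase comes to 15.9 kcal/mol at B3LYP-D3(BJ)/def2-SVP, 15.8 kcal/mol at B3LYP-D3(BJ)/6-31G(d), 15.4 kcal/mol at M06-2X/def2-TZVP, 17.7 kcal/mol at ωB97X-D/def2-SVP and 16.7 kcal/mol at ωB97M-V/def2-TZVP. The blind forecast of 23.0 kcal/mol for the barrier in electronic energy above the minimum at the reactant end of the path at ωB97M-V/def2-TZVP//B3LYP-D3(BJ)/def2-SVP in the gas phase lies 6.3 kcal/mol over the calculated value.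

B: Does a continuum medium move it?

A: Going from the gas phase to the SMD (solvation model based on density) continuum model of acetonitrile at B3LYP-D3(BJ)/def2-SVP, in electronic energy, moves the barrier, counted from the reactant at its lowest located minimum, by 0.3 kcal/mol, which counts as about the same.

B: And toluene?

A: Going from the gas phase to the SMD (solvation model based on density) continuum model of toluene at B3LYP-D3(BJ)/def2-SVP, in electronic energy, moves the barrier, counted from the reactant at its lowest located minimum, by 0.1 kcal/mol, which counts as about the same.

B: What separates the two ends of the path?

A: They are set apart by a reaction energy in electronic energy between the minima at the two ends of the path at ωB97M-V/def2-TZVP//B3LYP-D3(BJ)/def2-SVP in the gas phase that comes to 3.0 kcal/mol.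

B: Now the breaking bond.

A: The computed geometries have C2-C3 measuring 1.55 Å at the reactant end of the path and C2-C3 measuring 1.93 Å at the transition state. The forecast of 2.12 Å for C2-C3 is 0.19 Å longer than the calculated value.

B: The forming bond?

A: Here the geometries have C2-C9 measuring 1.56 Å at the product end of the path and C2-C9 measuring 1.91 Å at the transition state. The forecast of 2.20 Å for C2-C9 is 0.29 Å longer than the calculated value. Set side by side, C2-C9 at the transition state, 1.91 Å, and C2-C3, 1.93 Å, are about the same.

B: What do the bond orders add?

A: Bond orders are Wiberg bond orders in the IAO basis and charges are IAO charges, at B3LYP-D3(BJ)/def2-SVP. The saddle point has C2-C9 with a bond order of 0.41 at the transition state and C2-C3 with a bond order of 0.40. In the ring it has C3-C5 with a bond order of 1.30 and C6-C8 with a bond order of 1.43. The other ring pair has C9-C6 with a bond order of 1.27 and C8-C5 with a bond order of 1.42.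

B: And the charges on the three carbons at the centre of the shift?

A: The migrating carbon shows a charge of 0.27 e on C2 at the reactant end of the path and a charge of 0.26 e on C2 at the transition state. The carbon it leaves shows a charge of -0.02 e on C3 at the reactant end of the path and a charge of 0.01 e on C3 at the transition state. The carbon that receives it shows a charge of 0.18 e on C9 at the reactant end of the path and a charge of 0.17 e on C9 at the transition state.

B: What moves in the imaginary mode?

A: Of the stretching of the two forming and breaking bonds in the imaginary mode, C2-C9 makes up 50%, and of the stretching of the two forming and breaking bonds in the imaginary mode, C2-C3 makes up 50%.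

B: How far has each bond come?

A: C2-C9 has covered 45% of the way to its product bond order at the transition state, and C2-C3 has covered 58% of the way to its product bond order. On average the two forming and breaking bonds stand at 52% of their change in bond order. As for the position of the saddle point, the blind forecast that the transition state would be central holds: this is a central transition state.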